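`COC(=O)[C:4](C(=O)OC)=[N+:8]=[N-:1].COC(=O)C[C:7]#[CH:2]`

The carbon C4 of `COC(=O)[C:4](C(=O)OC)=[N+:8]=[N-:1]` carries two ester groups and is bonded to N8, with N1 at the far end of the diazo unit. In `COC(=O)C[C:7]#[CH:2]` the internal alkyne carbon C7 carries a methylene group that bears a third ester group, and the terminal alkyne carbon C2 carries hydrogen. The step as drawn is `COC(=O)[C:4](C(=O)OC)=[N+:8]=[N-:1].COC(=O)C[C:7]#[CH:2]>>COC(=O)C[C:7]1=[CH:2][C:4](C(=O)OC)(C(=O)OC)[N:8]=[N:1]1`.

As drawn, from left to right, this step is a 1,3-dipolar cycloaddition of a diazo compound to an alkyne.

The new bonds C4-C2 and N1-C7 close a five-membered ring made of C4, N8, N1, C7 and C2. C4-N8 drops to a single bond, and C2-C7 is drawn as a double bond in the product. C4 ends up as a ring carbon holding both ester groups.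

From these structures the forecaster reasoned that the two ester groups would draw electron density from the dipole and lower its frontier orbitals. It reasoned that the methylene group would insulate the alkyne from its ester group, and that little polar acceleration would result. The forecaster expected the polarity of the dipole to reduce the barrier somewhat. It expected the passage of C4 from trigonal to tetrahedral to offset part of that gain. For the overall energy, the forecaster reasoned that trading two pi bonds for two sigma bonds in a new ring should favour the product. It thought that the quaternary carbon of the product should give back part of that advantage.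

Here the level is ωB97M-V/def2-TZVP//B3LYP-D3(BJ)/def2-SVP in the gas phase, energies are told in electronic energy and a barrier is measured from the separated molecules, save where something else is named.

For the saddle point, where the reacting atoms form a ring of five atoms, the calculation gives a barrier that comes to 19.6 kcal/mol in electronic energy above the separated molecules at ωB97M-V/def2-TZVP//B3LYP-D3(BJ)/def2-SVP in the gas phase. The blind forecast of 18.0 kcal/mol for the barrier in electronic energy above the separated molecules at ωB97M-V/def2-TZVP//B3LYP-D3(BJ)/def2-SVP in the gas phase lies 1.6 kcal/mol under the calculated value and counts as a hit.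

The next kind of energy brings a barrier that comes to 20.4 kcal/mol in electronic energy with zero-point energy above the separated molecules at ωB97M-V/def2-TZVP//B3LYP-D3(BJ)/def2-SVP in the gas phase.

The enthalpy of activation is the heat content gained in going from the reactants to the transition state: the electronic energy plus the zero-point and thermal energies and the pressure-volume term. For this quantity the step has a barrier that comes to 20.0 kcal/mol in enthalpy above the separated molecules at ωB97M-V/def2-TZVP//B3LYP-D3(BJ)/def2-SVP in the gas phase.

Passing to free energy, the step has a barrier that comes to 33.1 kcal/mol in free energy (harmonic, 1 atm) above the separated molecules at ωB97M-V/def2-TZVP//B3LYP-D3(BJ)/def2-SVP in the gas phase. The barrier, counted from the separated molecules, rises by 13.5 kcal/mol when free energy (harmonic, 1 atm) takes the place of electronic energy at B3LYP-D3(BJ)/def2-SVP in the gas phase. Treating the low modes after Grimme yields a barrier that comes to 34.3 kcal/mol in free energy (low modes after Grimme, 1 atm) above the separated molecules at ωB97M-V/def2-TZVP//B3LYP-D3(BJ)/def2-SVP in the gas phase. A change of standard state yields a barrier that comes to 31.2 kcal/mol in free energy (harmonic, 1 M) above the separated molecules at ωB97M-V/def2-TZVP//B3LYP-D3(BJ)/def2-SVP in the gas phase. Both changes at once yield a barrier that comes to 32.4 kcal/mol in free energy (low modes after Grimme, 1 M) above the separated molecules at ωB97M-V/def2-TZVP//B3LYP-D3(BJ)/def2-SVP in the gas phase.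

Where does the step lead? The path has a reaction energy of -34.1 kcal/mol in electronic energy between the minima at the two ends of the path at ωB97M-V/def2-TZVP//B3LYP-D3(BJ)/def2-SVP in the gas phase. The path also has a reaction energy of -28.3 kcal/mol in electronic energy between the minima at the two ends of the path at B3LYP-D3(BJ)/def2-SVP in the gas phase. Another value is a reaction energy of -45.5 kcal/mol in electronic energy between the separate, relaxed molecules of the two sides at ωB97M-V/def2-TZVP//B3LYP-D3(BJ)/def2-SVP in the gas phase. The blind forecast of -32.0 kcal/mol for the reaction energy in electronic energy between the separate, relaxed molecules of the two sides at ωB97M-V/def2-TZVP//B3LYP-D3(BJ)/def2-SVP in the gas phase lies 13.5 kcal/mol over the calculated value.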